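`C[CH:6]=[C:4]=O.C[C:8](N)=[O:9]`

Which bonds have to be made and broken among C6, C4, C8 and O9 in `C[CH:6]=[C:4]=O.C[C:8](N)=[O:9]>>C[C:8]1(N)[O:9][C:4](=O)[CH:6]1C`? In this step, as in every member of its class, a carbon-carbon bond forms, a carbon-oxygen bond forms, a carbon-carbon double bond becomes a single bond and a carbon-oxygen double bond becomes a single bond; the members are steps that start from two molecules, all from a public data set and recomputed here. The sorting looks at the changing bonds and at which of them share an atom, at nothing beyond in the molecules; the members hold up to 10 non-hydrogen atoms.

What are the two molecules you start from? The first, `C[CH:6]=[C:4]=O`, is methylketene: C4 stands in the middle of a cumulated chain, double-bonded to C6 on one side and to its own oxygen on the other, and C6 carries a methyl group and a hydrogen. The second, `C[C:8](N)=[O:9]`, is acetamide: C8 carries a methyl group and an amino group and is double-bonded to O9. Which atoms pair up? C8-C6 forms and O9-C4 forms, while C6-C4 drops to a single bond and C8-O9 drops to a single bond. At the saddle point the reacting atoms form a ring of four atoms. And what is new in the product, `C[CH:6]1[C:4](=O)[O:9][C:8]1(C)N`? It is a cyclic ester, with a ring that runs through C8, O9, C4 and C6. C8 now bears its methyl group, its amino group, O9 and C6; C4 bears O9, C6 and a carbonyl oxygen; C6 bears its methyl group, its hydrogen, C4 and C8.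

In this class two molecules meet at the saddle point; its barriers here are measured from the separated molecules, at B3LYP-D3(BJ)/def2-SVP, gas phase, on that level's own geometries and harmonic frequencies. A barrier with zero-point energy is the electronic barrier plus the change in the energy that vibrations retain at absolute zero. This step has an electronic barrier of 21.7 kcal/mol; with zero-point energy it stands at 23.9 kcal/mol: a correction of +2.2 kcal/mol. Four in five of 181 counted steps of the class show a correction from +0.1 kcal/mol to +2.0 kcal/mol, median +1.0 kcal/mol; this step's correction lies over that range. Adding 1.0 kcal/mol to the electronic barrier of each of these steps gave the one with zero-point energy to within 1.0 kcal/mol in at least four cases in five: the margin to keep. For this step the sum is 22.7 kcal/mol, the computed barrier 23.9 kcal/mol: a gap of 1.2 kcal/mol, outside the margin.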